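`[Pd+:2]([c:4]1ccc2c(c1)sc(-c1csc(c1)S(=O)(N)=O)n2)(<-[P:6](C(C)(C)C)(c1c(-c2ccccc2)cccc1)C(C)(C)C)<-[OH:5][B-:3](O)([c:1]1sccc1)O`

I start with the two aryl groups. The thienyl ring sits on B3 through C1, and the benzothiazole group, with its sulfonamide-bearing thiophene, sits on Pd2 through C4. I write out the step: `[Pd+:2]([c:4]1ccc2c(c1)sc(-c1csc(c1)S(=O)(N)=O)n2)(<-[P:6](C(C)(C)C)(c1c(-c2ccccc2)cccc1)C(C)(C)C)<-[OH:5][B-:3](O)([c:1]1sccc1)O>>[Pd:2]([c:1]1cccs1)([c:4]1cc2sc(nc2cc1)-c1cc(S(N)(=O)=O)sc1)(<-[OH:5][B:3](O)O)<-[P:6](C(C)(C)C)(c1c(-c2ccccc2)cccc1)C(C)(C)C`. The step is the transmetalation of an aryl boronate to palladium. On the boron side, B3 carries C1 and hydroxyl oxygens, and one of those oxygens, O5, sits on Pd2. C1 leaves B3 for Pd2. C1 already touches Pd2 at the start, though the drawing shows no bond between the two. P6 belongs to biphenylyl di-tert-butylphosphine. In the end drawing, C4 and P6 stay on Pd2, and O5 still links Pd2 to B3.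

The forecaster saw palladium as a cationic center with the thienyl carbon already leaning onto it, and judged the ring of Pd2, O5, B3 and C1 preorganized. It read the step as a shift of the C1-B3 bonding pair onto the metal, with boron turning from tetrahedral to almost planar as neutral boric acid. It reasoned that the charge separation between cationic metal and anionic borate would collapse, which gas-phase energetics ought to reward strongly. It took the thienyl ring for a good migrating group and looked for a low barrier, despite ring strain and the place opposite the strongly donating phosphine. It pictured a true palladium-carbon sigma bond in the product, with boric acid weakly held, and took back some of the gain for the weak oxygen donor opposite a strong donor. It still called the step strongly downhill. From that it placed the saddle early to midway, with the forming bond almost made and the breaking bond merely stretched.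

Now I turn to the calculation. Both geometries and energies come from OrbMol v2, which is a neural network potential. I take the forming bond first. Pd2-C1 is 2.36 Å at the outset, 2.14 Å at the top and 2.02 Å at the finish. On the forming bond at the transition state the forecaster offered 2.22 Å, which is 0.08 Å too long. Then I take the breaking bond. C1-B3 is 1.65 Å at the outset and 2.00 Å at the top. The guess for the breaking bond at the transition state, 1.88 Å, proved 0.12 Å too short. The angle Pd2-C1-B3 goes from 86° at the outset to 80° at the top. I follow the oxygen link next. Pd2-O5 passes from 2.15 Å at the outset to 2.16 Å at the top. B3-O5 is 1.53 Å at the outset, 1.46 Å at the top and 1.40 Å at the finish. At the outset the sum of the three oxygen-boron-oxygen angles at B3 is 331°, at the top 343°, at the finish 360°. I look around the metal. Around Pd2, C1 faces P6 and O5 faces C4 at the top. At the outset the angle C4-Pd2-O5 is 168°, at the top 167°, at the finish 168°. Energies come last.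

Counting starts at the first minimum, with gas-phase electronic energy, unless noted. I find a saddle point 10.4 kcal/mol above the start in electronic energy and a barrier of 9.8 kcal/mol in free energy at 298 K, Grimme's treatment of low modes. A single starting conformer stands behind the barrier. For the barrier in electronic energy the guess stood at 8.0 kcal/mol, 2.4 kcal/mol too low. The potential imitates ωB97M-V in def2-TZVPD. Counted from the start, the final form is 4.1 kcal/mol lower in electronic energy. For the end minus the start in electronic energy the guess was -20.0 kcal/mol, 15.9 kcal/mol too low. In free energy at 298 K, end minus start is -5.4 kcal/mol. I also note 14.5 kcal/mol in electronic energy for the reverse step. The earlier and later steps of the cycle were not computed.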